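Which bonds have to be made and broken in `C[C@@H:6]1[S:4][CH:3]=[C:8]1c1ccoc1>>C/[CH:6]=[C:8](\c1ccoc1)[CH:3]=[S:4]`, and what margin do I keep on a number for a step like this?

The one bond that has to break is S4-C6, and no pair of atoms that stands apart in the reactant has to be joined. The step drawn here, read from left to right, is a four-electron ring opening of a 2H-thiete. On the left stands a four-membered ring of S4, C3, C8 and C6. Sulfur S4 is bonded to C3 and to C6 by single bonds, and the ring's one double bond runs between C3 and C8. C6 is a stereocentre carrying a methyl group and a hydrogen. C3 carries a hydrogen, and C8 carries a furan ring, joined through a furan carbon that is not bonded to the furan oxygen. On the right stands an open-chain thioaldehyde, with S4 as a terminal sulfur. S4-C3 rises to a double bond, and C3 is now the thioaldehyde carbon. C3-C8 drops to a single bond. C8-C6 rises to a double bond, and C6 is now an alkene carbon. That alkene is drawn with the methyl group on C6 and the furan ring on C8 on the same side, and with C3 across from the methyl group.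

Both levels are run on one set of geometries, from B3LYP-D3(BJ)/def2-SVP; the comparison is of electronic energies in the gas phase; reaction energies are differences between the reactant and the product, each at its lowest located minimum. This step's reaction energy reads -1.0 kcal/mol at M06-2X/def2-TZVP and 0.0 kcal/mol at ωB97M-V/def2-TZVP: the reaction energy shifts by +1.0 kcal/mol. Over 106 counted steps of this class, the shift has its median at +1.4 kcal/mol; +0.6 kcal/mol to +2.1 kcal/mol holds eight of ten; this step is among those counted and lies inside that span. As to a further step of the class, its reaction energy at M06-2X/def2-TZVP plus 1.4 kcal/mol stands for the one at ωB97M-V/def2-TZVP, with a margin of 0.8 kcal/mol, that span's farthest reach from its median; such a margin covers the move from one level to the other and says nothing of the error left at the second; 0.8 kcal/mol of margin on a median of 1.4 kcal/mol is more than half: what carries to a further step is the direction of the shift more than its size. For this step the rule yields -1.0 kcal/mol plus 1.4 kcal/mol, that is 0.4 kcal/mol; at ωB97M-V/def2-TZVP the calculation gives 0.0 kcal/mol; the difference, 0.4 kcal/mol, is inside the margin; if the 1.4 kcal/mol is left out, the gap comes to 1.0 kcal/mol.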